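How far along its path does the saddle point of this step lie, and where does that place the step among others of its class? At the reactant end of the path, before any bond has started to change, two separate molecules are present, and the whole change reads `Cl[C:2]([CH:10]=[C:5]=[O:9])=[O:8].C[C:3](c1cccc(C(F)(F)F)c1)=[O:7]>>C[C@@:3]1(c2cccc(C(F)(F)F)c2)[O:8][C:2](Cl)=[CH:10][C:5](=[O:9])[O:7]1`.

As drawn, from left to right, this step is a [4+2] cycloaddition of an alpha-oxoketene with a carbonyl compound to a 1,3-dioxin-4-one.

The ketene `Cl[C:2]([CH:10]=[C:5]=[O:9])=[O:8]` holds the chain O8, C2, C10, C5, O9. C2 is a carbonyl carbon: it carries the chlorine and a double bond to O8, so this end of the molecule is an acid chloride. C10 carries one hydrogen, with a single bond to C2 and a double bond to C5. C5 is the ketene carbon, with double bonds to both C10 and O9.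

The ketone `C[C:3](c1cccc(C(F)(F)F)c1)=[O:7]` offers one carbonyl group, with C3 double-bonded to O7. C3 bears a methyl group and a phenyl ring, and that ring carries a trifluoromethyl group at the meta position. So C3 has two carbon substituents and no hydrogen.

Two bonds form between the molecules. O8-C3 forms from the acid chloride oxygen to the ketone carbon, and C5-O7 forms from the ketene carbon to the ketone oxygen. No bond is lost outright; the other changes are changes of order. O8-C2 drops to a single bond. C2-C10 rises to a double bond, and the chlorine stays on C2. C10-C5 drops to a single bond. C3-O7 drops to a single bond, and C3 then has four single bonds: to the methyl group, to the aryl ring, to O7 and to O8. In the product C5 is the carbonyl carbon of an ester group, bonded to O7 and to C10.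

The new ring runs from C3 through O8, C2, C10, C5 and O7 back to C3. The product `C[C@:3]1(c2cccc(C(F)(F)F)c2)[O:7][C:5](=[O:9])[CH:10]=[C:2](Cl)[O:8]1` is a six-membered ring. C3 is a stereocentre there, and the product is drawn as a single enantiomer. Beyond the ring, the reacting atoms bear the chlorine on C2, the hydrogen on C10, the carbonyl oxygen O9 on C5, and the methyl group and the aryl ring on C3.

Energies are electronic, at B3LYP-D3(BJ)/def2-SVP in the gas phase, counted from the complex of the two partners; how far a bond has come means the share made of its change in Wiberg bond order between the path's two ends. The barrier comes to 10.3 kcal/mol, the reaction energy to -7.1 kcal/mol. At the saddle point O8-C3 measures 2.26 Å (bond order 0.12) and C5-O7 measures 1.75 Å (bond order 0.46). There the two forming bonds have come 31% of their way on the mean; in its class, 91 steps computed alike, the median is 24% and eight of ten lie between 21% and 31%: this step lies at the upper edge of that span, within a point of its end. Of these steps the half with a reaction energy of -23.1 kcal/mol or under has its saddle points at a median of 23%, the other half at 27%: in this class the bonds have come less far at the saddle points of the more downhill steps; this step is of the less downhill half. Three classes computed alike, in the order of their median reaction energies, each with that median and with the median of how far the bonds have come at its saddle points: a 1,3-dipolar cycloaddition of an azomethine imine to an alkene, 123 steps: -37.4 kcal/mol, 31%; this step's class, 91 steps: -23.1 kcal/mol, 24%; an uncatalysed transfer of two hydrogens from an alcohol to a carbonyl group, 40 steps: +5.8 kcal/mol, 51%. In this step's class the bonds have come within 7 points of the class's median in eight of ten or more of the steps: so much to allow for on a next step of the class; less far the more downhill that next step is.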